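The drawn structures show two partners, each with two different ends. Diazomethane, `[CH2:5]=[N+:1]=[N-:6]`, has a methylene end, C5, that carries two hydrogens, a central nitrogen, N1, with the positive formal charge, and a terminal nitrogen, N6, with the negative one and no substituent. The alkyne `CC(C)[C:3]#[CH:7]` has an isopropyl group on C3, while the other carbon of the triple bond, C7, bears one hydrogen.

Two orientations are open to this pair. One is drawn as `[CH2:5]=[N+:1]=[N-:6].CC(C)[C:3]#[CH:7]>>CC(C)[C:3]1=[CH:7][CH2:5][N:1]=[N:6]1`: C5-C7 forms, N6-C3 forms, and the ring `CC(C)C1=CCN=N1` has the isopropyl-bearing carbon joined to nitrogen. This is the substituted carbon at nitrogen path. The other, `[CH2:5]=[N+:1]=[N-:6].CC(C)[C:3]#[CH:7]>>CC(C)[C:3]1=[CH:7][N:6]=[N:1][CH2:5]1`, is the substituted carbon at carbon path: C5-C3 forms, N6-C7 forms, and the ring `CC(C)[C:3]1=[CH:7][N:6]=[N:1][CH2:5]1` has the isopropyl-bearing carbon joined to C5. Two bonds form on each path, and each product holds a ring of five atoms. In both rings C5-N1 is a single bond, C3 and C7 are joined by a double bond, and N1 and N6 are joined by a double bond.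

The forecaster reasoned that C5 would be the end of the dipole that leads the bond formation. It reasoned that the isopropyl group on C3 would raise the orbital coefficient at the far alkyne carbon, C7. The forecaster judged that the main interaction should pair C5 with C7. The methylene end would be expected to stay clear of the branched group, and the slim N6 should reach C3 with a small penalty. The forecaster thought that a leading C5-C3 bond would have to form right beside the isopropyl group, with a poorer electronic match. It argued that an alkyl group would be only a weak perturbation. The forecaster expected that the substituted carbon at nitrogen path would have the lower barrier, and it guessed a figure for the gap between the two barriers.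

What follows is electronic energy at ωB97M-V/def2-TZVP on geometries from B3LYP-D3(BJ)/def2-SVP in the gas phase, with each barrier counted from the separated molecules, wherever nothing else is named. Now the two barriers: the blind forecast that the substituted carbon at nitrogen path would have the lower barrier holds: the barrier in electronic energy above the separated molecules at ωB97M-V/def2-TZVP//B3LYP-D3(BJ)/def2-SVP in the gas phase on the substituted carbon at nitrogen path, 16.9 kcal/mol, is lower than that on the substituted carbon at carbon path, 18.3 kcal/mol. The blind forecast of 2.0 kcal/mol for the gap by which the substituted carbon at nitrogen path would lie below the other, both barriers taken in electronic energy above the separated molecules at ωB97M-V/def2-TZVP//B3LYP-D3(BJ)/def2-SVP in the gas phase, came out 0.6 kcal/mol too large, which counts as a hit.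

At each transition state the reacting atoms form a ring of five atoms. For the bonds in that ring, by bond order is meant the Wiberg bond order in the IAO basis, by charge the IAO charge, at B3LYP-D3(BJ)/def2-SVP. Along the pairing of C5 with C7, C5-C7 stands at 30% of its change in bond order at the transition state of the substituted carbon at nitrogen path, and N6-C3 stands at 21% of its change in bond order. Along the pairing of C5 with C3, C5-C3 stands at 30% of its change in bond order at the transition state of the substituted carbon at carbon path, and N6-C7 stands at 23% of its change in bond order. The transition state is early in both paths.

In the calculation, the substituted carbon at nitrogen path is favoured over the substituted carbon at carbon path, of the paths computed. In numbers, the barrier in electronic energy above the separated molecules at ωB97M-V/def2-TZVP//B3LYP-D3(BJ)/def2-SVP in the gas phase of the substituted carbon at nitrogen path lies 1.4 kcal/mol below that of the substituted carbon at carbon path.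

Charge gives the next comparison of the two saddle points. Beginning with the methylene end, the charge on C5 at the transition state of the substituted carbon at carbon path, -0.30 e, and that at the transition state of the substituted carbon at nitrogen path, -0.29 e, are about the same. The atoms N6, C7 and C3 carry a charge of -0.11 e on N6 at the transition state of the substituted carbon at nitrogen path, a charge of -0.26 e on C7 and a charge of -0.06 e on C3. In the rival orientation N6, C3 and C7 carry a charge of -0.09 e on N6 at the transition state of the substituted carbon at carbon path, a charge of -0.05 e on C3 and a charge of -0.27 e on C7.

Beyond the saddle points lie the two rings, and the reaction energy in electronic energy between the separate, relaxed molecules of the two sides at ωB97M-V/def2-TZVP//B3LYP-D3(BJ)/def2-SVP in the gas phase on the substituted carbon at nitrogen path, -57.9 kcal/mol, is lower than that on the substituted carbon at carbon path, -56.0 kcal/mol. The level of the geometries closes the comparison: the barrier in electronic energy above the separated molecules at B3LYP-D3(BJ)/def2-SVP in the gas phase on the substituted carbon at nitrogen path, 13.4 kcal/mol, is lower than that on the substituted carbon at carbon path, 14.9 kcal/mol.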